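The question: for `CC(C)[C:9]1=[CH:7][C@H:3](C)[C:6](=[O:2])[CH2:8]1>>CC(C)[C:9](/[CH:7]=[CH:3]\C)=[CH2:8].[C-:6]#[O+:2]`, how high is the barrier and what does the transition state look like?

A forecaster saw the structures, the bonds that change, the level and the medium, and it saw no number of the calculation. As drawn, from left to right, this step is a cheletropic loss of carbon monoxide from a cyclic ketone to a diene. The ketone is a five-membered ring. Its carbonyl carbon C6 carries O2 and is bonded to C3 and C8. C3 bears a methyl group, C8 is a methylene, C9 carries the isopropyl group, and the ring double bond joins C7 and C9. C3-C6 and C8-C6 break. C3-C7 and C9-C8 each rise to a double bond, C7-C9 drops to a single bond, and C6-O2 leaves as the bond of carbon monoxide.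

The forecaster reasoned that the step should be thermally demanding because two carbon-carbon sigma bonds would be given up. It thought the compensation would come only from conjugation in the diene and the strong bond in carbon monoxide. It expected the substituents to lower the barrier slightly. The forecaster reasoned that the methyl-bearing C3 would stabilise radical or partial positive character better than the unsubstituted methylene C8. It expected C3-C6 to be the longer of the two breaking bonds at the transition state. The forecaster pictured both bonds stretched beyond normal single bonds yet short of severed, and it judged the transition state to be central.

For the energies, the level is ωB97M-V/def2-TZVP//B3LYP-D3(BJ)/def2-SVP in the gas phase and the energies are given in electronic energy, unless something else is named; a barrier is counted from the minimum at the reactant end of the path. How high does the step go? Keeping the structures of the saddle point and of the minima on both sides as B3LYP-D3(BJ)/def2-SVP gave them, the barrier in electronic energy above the minimum at the reactant end of the path in the gas phase is 57.6 kcal/mol at B3LYP-D3(BJ)/def2-SVP, 57.3 kcal/mol at B3LYP/6-31G(d), 55.5 kcal/mol at B3LYP-D3(BJ)/6-31G(d), 58.7 kcal/mol at M06-2X/def2-TZVP and 60.9 kcal/mol at ωB97M-V/def2-TZVP. The blind forecast of 48.0 kcal/mol for the barrier in electronic energy above the minimum at the reactant end of the path at ωB97M-V/def2-TZVP//B3LYP-D3(BJ)/def2-SVP in the gas phase came out 12.9 kcal/mol too low. Across the step the calculation has a 25.7 kcal/mol reaction energy in electronic energy between the minima at the two ends of the path at ωB97M-V/def2-TZVP//B3LYP-D3(BJ)/def2-SVP in the gas phase.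

The optimised structure has a single imaginary frequency of 506i cm-1, and the path runs in one stage. C3-C6 makes up 51% of the stretching of the two breaking bonds in the imaginary mode, and C8-C6 makes up 49% of the stretching of the two breaking bonds in the imaginary mode.

On the methyl-bearing side the calculation has a C3-C6 distance of 1.54 Å at the reactant end of the path and a C3-C6 distance of 2.09 Å at the transition state. The forecast of 2.25 Å for C3-C6 came out 0.16 Å too long. The methylene side shows a C8-C6 distance of 1.53 Å at the reactant end of the path and a C8-C6 distance of 2.17 Å at the transition state. The forecast of 2.10 Å for C8-C6 came out 0.07 Å too short, which counts as a hit. Of the pair, C3-C6 at the transition state, 2.09 Å, is shorter than C8-C6, 2.17 Å. The forecast that C3-C6 would be the longer of the two does not hold.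

For how far the bonds have come, by bond order is meant the Wiberg bond order in the IAO basis, by charge the IAO charge, at B3LYP-D3(BJ)/def2-SVP. The bond order of C3-C6 at the transition state, 0.41, and that of C8-C6, 0.38, are about the same. The carbon frame of the diene has a bond order of 1.38 for C3-C7 at the transition state, a bond order of 1.41 for C9-C8 and a bond order of 1.40 for C7-C9. The carbonyl group shows a bond order of 2.23 for C6-O2. C6 carries a charge of 0.39 e on C6 at the reactant end of the path and a charge of 0.19 e on C6 at the transition state. C3-C6 has made 57% of its change in bond order, and C8-C6 has made 61% of its change in bond order. The two breaking bonds have made 59% of their change in bond order on average. As to where the structure sits on the path, the blind forecast that the transition state would be central holds: this is a central transition state.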